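Let us begin with the two molecules as they are drawn, `C[C:6](N)=[O:8]` and `C[CH2:1][NH:5][OH:2]`. In the amide, the carbon C6 carries a methyl group, an amino group and the doubly bonded oxygen O8. In the other molecule, the methylene carbon C1 has a methyl group on one side and the nitrogen N5 on the other; N5 carries a hydrogen of its own and the oxygen O2, and O2 carries the hydrogen H2.

Now look at the products, `C[C:6](N)([OH:8])[CH2:1]C` and `[O:2]=[NH:5]`. What has to happen? The ethyl group leaves its nitrogen: C1-N5 breaks, and C1-C6 forms. The hydrogen changes its oxygen: O2-H2 breaks, and H2-O8 forms. So two bonds form and two bonds break in this one step. Two others change their order. C6-O8 drops to a single bond, and N5-O2 rises to a double bond. C6 ends up with four single bonds, to a methyl group, an amino group, a hydroxyl group and the ethyl group.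

How do the reacting atoms arrange themselves for all this? Follow them round: C1, C6, O8, H2, O2, N5 and back to C1. At the saddle point they form a ring of six atoms.

You see the questions that remain open. How high is the barrier of such a step? How does the number differ when the same structures are handed to another level? A convention comes before any energy: barriers are counted from the separated molecules; unless something else is named they are given in electronic energy, in the gas phase, at B3LYP-D3(BJ)/def2-SVP. That is also the level at which the saddle point and the minima on both sides were optimised; every other level is a single point on those structures.

For the geometry's own level, the calculation gives a 71.7 kcal/mol barrier in electronic energy above the separated molecules at B3LYP-D3(BJ)/def2-SVP in the gas phase. The products lie at a reaction energy in electronic energy between the separate, relaxed molecules of the two sides at B3LYP-D3(BJ)/def2-SVP in the gas phase that comes to 35.0 kcal/mol.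

Which level do you take next? The one whose name is closest. Here the saddle point has a 79.6 kcal/mol barrier in electronic energy above the separated molecules at B3LYP/def2-SVP//B3LYP-D3(BJ)/def2-SVP in the gas phase. As for the shift, in electronic energy in the gas phase, the change from B3LYP-D3(BJ)/def2-SVP to B3LYP/def2-SVP//B3LYP-D3(BJ)/def2-SVP raises the barrier, counted from the separated molecules, by 7.9 kcal/mol.

Then come the two levels with the other basis set. One of them yields an 86.5 kcal/mol barrier in electronic energy above the separated molecules at M06-2X/def2-TZVP//B3LYP-D3(BJ)/def2-SVP in the gas phase. Set against the starting level, in electronic energy in the gas phase, the change from B3LYP-D3(BJ)/def2-SVP to M06-2X/def2-TZVP//B3LYP-D3(BJ)/def2-SVP raises the barrier, counted from the separated molecules, by 14.8 kcal/mol. With it goes a reaction energy in electronic energy between the separate, relaxed molecules of the two sides at M06-2X/def2-TZVP//B3LYP-D3(BJ)/def2-SVP in the gas phase that comes to 33.8 kcal/mol.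

And the remaining level? It assigns the step an 86.2 kcal/mol barrier in electronic energy above the separated molecules at ωB97M-V/def2-TZVP//B3LYP-D3(BJ)/def2-SVP in the gas phase. Its products come with a reaction energy in electronic energy between the separate, relaxed molecules of the two sides at ωB97M-V/def2-TZVP//B3LYP-D3(BJ)/def2-SVP in the gas phase that comes to 32.5 kcal/mol. For this level too the shift has been worked out: in electronic energy in the gas phase, the change from B3LYP-D3(BJ)/def2-SVP to ωB97M-V/def2-TZVP//B3LYP-D3(BJ)/def2-SVP raises the barrier, counted from the separated molecules, by 14.5 kcal/mol.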